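At the reactant end of the path, before any bond has started to change, the two partners stand intact, and the reaction as drawn is `[BH3-:3][NH3+:7].FC(F)(F)[C:6](c1ccccc1Cl)=[O:9]>>[BH2:3][NH2:7].FC(F)(F)[C@@H:6](c1ccccc1Cl)[OH:9]`. As drawn, from left to right, this step is a transfer of two hydrogens from an amine borane to a carbonyl group.

The amine borane `[BH3-:3][NH3+:7]` consists of a boron atom, B3, joined to a nitrogen atom, N7. B3 bears three hydrogens, one of them named H3, and is drawn with a formal negative charge. N7 bears three hydrogens, one of them named H7, and is drawn with a formal positive charge. Neither atom bears any group other than these hydrogens. The carbonyl compound `[O:9]=[C:6](c1ccccc1Cl)C(F)(F)F` has its reacting pair in C6 and O9, joined by a double bond. Besides O9, C6 bears two groups: a trifluoromethyl group and a phenyl ring. That ring carries a chlorine on the position next to the ring carbon bonded to C6.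

Two bonds form in this step. H7-O9 forms, and O9 becomes the oxygen of a hydroxyl group. H3-C6 forms, and C6 gains its fourth substituent. Two bonds break: H7-N7 breaks, and B3-H3 breaks. H7 passes from N7 to O9, and H3 passes from B3 to C6. C6-O9 drops to a single bond. The products as drawn are `[BH2:3][NH2:7]` and the alcohol `[OH:9][C@H:6](c1ccccc1Cl)C(F)(F)F`. In the first, B3 and N7 each keep two hydrogens, and the formal charges of the reactant are gone. The B3-N7 bond is drawn as a single line on both sides of the arrow. In the alcohol, C6 bears the former H3, O9, the trifluoromethyl group and the chlorinated phenyl ring, and it is drawn with a defined configuration.

The drawn structures settle which bonds change. They leave open how far each of them has come at any point between the two ends. For that, a path was followed from the saddle point down to both ends. The question for this case is where the saddle point lies along that path, and where this step stands among the others of its class.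

Energies are electronic, at B3LYP-D3(BJ)/def2-SVP in the gas phase, counted from the complex of the two partners; how far a bond has come means the share made of its change in Wiberg bond order between the path's two ends. 6.6 kcal/mol up to the saddle point, -22.5 kcal/mol from end to end of the path. The saddle point has H7-O9 at 1.43 Å (bond order 0.24), H3-C6 at 1.42 Å (bond order 0.40), H7-N7 at 1.12 Å (bond order 0.65) and B3-H3 at 1.37 Å (bond order 0.51). The 97 steps of its class, computed alike, have a median of 38% for how far the four forming and breaking bonds have come at the saddle point, and eight of ten lie between 35% and 41%; here it is 36% on the mean: this step lies at the lower edge of that span, within a point of its end. Halved at the median of their reaction energies, -15.3 kcal/mol, these steps show a median of 38% at the saddle points of the more downhill half and of 39% in the other half: within a point of each other: in this class the two halves do not part; this step is of the more downhill half. Beside two other classes computed alike, from the most downhill on, each with its median reaction energy and the median of how far the bonds have come at its saddle points: a 1,3-dipolar cycloaddition of a nitrile sulfide to an alkyne, 205 steps: -75.4 kcal/mol, 18%; this step's class, 97 steps: -15.3 kcal/mol, 38%; a loss of carbon dioxide from a 1,3,4-oxathiazol-2-one to a nitrile sulfide, 44 steps: +8.6 kcal/mol, 62%. A next step of this step's class has 3 points to allow for around the class's median: eight of ten or more of its steps keep within that.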